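`[Rh+2:7]<-1<-2<-3<-4(<-[c]5([c]1(C)[c]2([c-]3(C)[c]45C)C)C)(<-[n:5]1c(-c2ccc(C)c[cH:1]2)cc(OCC)cc1C([NH:6]c1nn[nH]n1)=O)[O:4]C(C)=[O:2]`

The organic partner is a pyridine ring held on rhodium through N5; beside that nitrogen sits a methyl-bearing aryl ring, whose carbon C1 lies next to the junction between the two rings and carries H1, while the other flank of N5 carries an amide whose nitrogen, bearing H6, leads to a tetrazole ring, and an ethoxy group stands across the pyridine from N5. The step reads thus: `[Rh+2:7]<-1<-2<-3<-4(<-[c]5([c]1(C)[c]2([c-]3(C)[c]45C)C)C)(<-[n:5]1c(-c2ccc(C)c[cH:1]2)cc(OCC)cc1C([NH:6]c1nn[nH]n1)=O)[O:4]C(C)=[O:2]>>[Rh+2:7]<-1<-2<-3<-45(<-[n:5]6c(cc(OCC)cc6C([NH:6]c6nn[nH]n6)=O)-c6[c:1]5cc(C)cc6)(<-[c]5([c-]4([c]3(C)[c]2(C)[c]15C)C)C)<-[O:4]=C(C)[OH:2]`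

What happens here is a carbon-hydrogen cleavage at rhodium in which a bound carboxylate takes the hydrogen. The ligands of Rh7 at the start include pentamethylcyclopentadienyl and acetate. That cyclopentadienyl ring stays on the metal from start to end, held side-on. The acetate reaches rhodium through O4 alone, leaving O2 as its terminal oxygen. As drawn, Rh7-C1 and H1-O2 form, and C1-H1 breaks. Both geometries and energies were obtained with a neural network potential named OrbMol v2. In the drawn product, C1 sits on the metal, a new ring runs through Rh7, N5 and C1, and the acetic acid formed stays attached through O4. The tetrazole and the ethoxy group keep their places throughout.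

The drawing leaves several matters open. How far does C1 stand from the metal before the cleavage begins? How far does the hydrogen travel between C1 and O2, and along what line? What angles does C1 take up at rhodium? Do the other bonds to the metal answer to the change? Does H6 reach the acetate, and does that contact last? Does the acetate hold rhodium by both oxygens at the zero of the scale? Where does the end stand against the start?

The geometry comes first. At the start C1 is within reach of Rh7, a contact that is not drawn. C1-H1 is 1.08 Å in the reactant form and 1.34 Å at the transition state. Rh7-C1 runs from 2.59 Å through 2.20 Å at the transition state to 2.04 Å. At the saddle point H1-O2 is 1.30 Å, in the product form 0.99 Å. At the transition state the angle C1-H1-O2 comes to 166°. At the saddle point the angle O4-Rh7-C1 comes to 98°. At the saddle point the angle N5-Rh7-C1 is 78°, in the product form 79°. Rh7-O4 runs from 2.08 Å through 2.12 Å at the transition state to 2.19 Å. Rh7-N5 measures 2.14 Å in the transition state, against 2.16 Å in the reactant form and 2.14 Å in the product form. On the amide side, attention turns to H6. The contact H6···O4 runs from 1.7 Å in the reactant form to 1.8 Å in the transition state and to 1.9 Å in the product form.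

The energies come from the same three points. OrbMol v2 was fitted to ωB97M-V/def2-TZVPD, and a small network taught at that level on like steps corrected its electronic energies. The complex carries a single positive charge in all, and no counterion was included. Barriers start from the starting form, in gas-phase electronic energy. The path from the reactant form to the product form crosses a barrier of 15.7 kcal/mol. The barrier comes from a single initial conformer. The barrier starts from the form with one free carboxylate arm, not from the chelate. The end lies at 0.7 kcal/mol against the start, which counts as level. Zero-point energy is not part of the electronic energies, and a hydrogen moves in this step. Only this step of the cycle was calculated.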